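The forecaster could see the two drawn structures, the list of bonds that change, and the method to be used. It could see no energy, no distance and no geometry from the calculation itself.

The starting material is `C/C(N)=C(/N)C(=O)O`, an acrylic acid whose double bond carries an amino group on each carbon and a methyl group on the far end. The product is `C[C@](N)(O)C(N)=C=O`. With the reacting atoms labelled, the step is `C/[C:9](N)=[C:7](/N)[C:4](=[O:3])[OH:6]>>C[C@:9](N)([OH:6])[C:7](N)=[C:4]=[O:3]`. The hydroxyl group of the acid moves as a whole. C4-O6 breaks and C9-O6 forms. In the drawings, C7-C9 drops to a single bond and C4-C7 rises to a double bond, so the acid carbon ends up as the middle atom of a ketene. The atoms C4, C7, C9 and O6 have to close a ring of four atoms for the oxygen to cross over.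

From this the forecaster reasoned that a hydroxyl group hopping across three atoms through so small a ring should be a cramped and unfavourable event. It also thought that the starting material would be held down by the conjugation of its double bond with the acid group and the two amino groups. The forecaster argued that the amino group on C9 could steady positive charge building there, and that the amino group on C7 could help the emerging ketene, but it judged that neither would make up for what is given up. The barrier was therefore expected to be very high. The forecaster reasoned that the product should lie above the starting material in energy, so the transition state was expected to come late and look like the ketene alcohol. In the forecaster's view both partial bonds to O6 would be stretched beyond ordinary single bonds, and it expected the breaking bond to be the longer of the two.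

Now to what the calculation gives. On the course of the reaction, the path runs in one stage. The saddle point has a single imaginary frequency of 379i cm-1, and the reacting atoms form the ring of four atoms. For the two bonds to the travelling oxygen the calculation gives lengths of 1.85 Å for C9-O6 and 1.70 Å for C4-O6 at the transition state. For reference, the calculation has C4-O6 measuring 1.36 Å at the reactant end of the path, and at the other end it has C9-O6 measuring 1.44 Å at the product end of the path.

How far has each bond gone at that point? A word on definitions: bond orders are Wiberg bond orders in the IAO basis and charges are IAO charges. By this count, C9-O6 has made 48% of its change in bond order at the transition state, and C4-O6 has made 50% of its change in bond order. The calculation also finds a synchronicity of 0.98 at the transition state. In the carbon chain it gives a C7-C9 bond order of 0.99 at the transition state and a C4-C7 bond order of 1.45. The charge on the receiving carbon goes from 0.16 e on C9 at the reactant end of the path to 0.32 e on C9 at the transition state.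

Then the energies, with the convention stated once: barriers are counted from the minimum at the reactant end of the path; unless something else is named they are given in electronic energy, in the gas phase, at B3LYP-D3(BJ)/def2-SVP. The calculation gives a barrier of 57.0 kcal/mol in electronic energy above the minimum at the reactant end of the path at B3LYP-D3(BJ)/def2-SVP in the gas phase. The product side comes with a reaction energy of 39.4 kcal/mol in electronic energy between the minima at the two ends of the path at B3LYP-D3(BJ)/def2-SVP in the gas phase. Two further methods were tried on the same structure, and on this one geometry the barrier in electronic energy above the minimum at the reactant end of the path in the gas phase comes to 58.9 kcal/mol at M06-2X/def2-TZVP, 55.4 kcal/mol at ωB97M-V/def2-TZVP and 57.0 kcal/mol at B3LYP-D3(BJ)/def2-SVP.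

That leaves the guesses, one at a time. On the height of the climb, the blind forecast of 48.0 kcal/mol for the barrier in electronic energy above the minimum at the reactant end of the path at B3LYP-D3(BJ)/def2-SVP in the gas phase came out 9.0 kcal/mol too low. On where the saddle point sits along the way, the blind forecast that the transition state would be late does not hold: the transition state is central. On the bond to C9, the blind forecast of 1.88 Å for C9-O6 at the transition state came out 0.03 Å too long, which counts as a hit. On the bond to C4, the forecast of 1.98 Å for C4-O6 came out 0.28 Å too long.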